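`C[CH2:8][N:6]1[CH2:7][CH2:9]1`

The bonds at stake, C8-C7, C7-C9 and C8-N6, are read off the reaction `C[CH2:8][N:6]1[CH2:7][CH2:9]1>>C[CH2:8][CH2:7][N:6]=[CH2:9]`. A carbon-carbon bond forms, a carbon-carbon bond breaks, a carbon-nitrogen bond breaks and a carbon-nitrogen single bond becomes a double bond: this pattern the step shares with the other members of its class, steps that start from one molecule, all from two public data sets, all recomputed alike. Of a structure only the changing bonds, and which of them have an atom in common, decide on membership; 10 non-hydrogen atoms is the largest member's size. The reactant is an aziridine: N6, C7 and C9 make up a three-membered ring, and N6 also carries an ethyl group, attached through its methylene carbon C8, whose other neighbour is a methyl group. C7 and C9 are both ring methylene carbons, each bearing two hydrogens and bonded only to atoms of the ring. N6 is a tertiary amine nitrogen with three single bonds, and the molecule carries no formal charge. C8-N6 breaks, and the ethyl group leaves the nitrogen. C8-C7 forms, and that same ethyl group now stands on C7. C7-C9 breaks, and the ring opens. N6-C9 rises to a double bond. The product is an uncharged open-chain imine: C9 is a terminal methylene carbon, and N6 bears a propyl group, joined through C7. The geometries come from B3LYP-D3(BJ)/def2-SVP; the barriers, electronic energies in the gas phase, count from the minimum at the reactant end of the path. This step's barrier is 95.0 kcal/mol at B3LYP-D3(BJ)/def2-SVP and 91.6 kcal/mol at ωB97M-V/def2-TZVP: it moves by -3.4 kcal/mol. The 162 steps of its class computed alike show +2.0 kcal/mol in the median for that change, eight of ten between -2.4 kcal/mol and +4.5 kcal/mol: this step lies under the lower end of that span. A median move of +2.0 kcal/mol is less than the scatter around it: the allowance counts for more than the median; the barrier at ωB97M-V/def2-TZVP of a next step computed alike is estimated by its barrier at B3LYP-D3(BJ)/def2-SVP with the class's median added, give or take 4.4 kcal/mol: of the steps counted, eight of ten or more bear that out. If nothing is added, this step's barrier at B3LYP-D3(BJ)/def2-SVP is 3.4 kcal/mol off the one at ωB97M-V/def2-TZVP; the class's median added gives a sum of 97.0 kcal/mol, 5.4 kcal/mol away: outside the allowance; here the barrier at B3LYP-D3(BJ)/def2-SVP taken as it is lies nearer than the sum. This step is itself among the 162 steps counted.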